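The forecaster thought first of one molecule falling apart into three. The reactant `O=[N:4][CH2:7][CH2:1][C:9](=[O:3])[NH2:2]` gives `[O+:3]#[C-:9]`, `[CH2:7]=[CH2:1]` and `O=[N:4][NH2:2]`.

Which bonds change? C1-C9 breaks, C7-N4 breaks and C9-N2 breaks, while N2-N4 forms. The reacting atoms N4, C7, C1, C9 and N2 make up a ring of five atoms at the transition state.

What did the forecaster make of the cost? The forecaster reasoned that giving up an amide carbon-nitrogen bond and a carbon-carbon single bond for one weak nitrogen-nitrogen bond should be expensive. It reasoned that the bonds lost should outweigh the bond gained and the new pi bond of the alkene. The forecaster concluded that the step should run uphill in energy and that the barrier should be high.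

What look did it give the transition state? The forecaster argued that an uphill step built on bond breaking should have a late, product-like saddle point. It expected a strongly stretched carbon-carbon bond to the carbonyl carbon. The forecaster judged the amide carbon-nitrogen bond to be the stiffer of the two, so it expected that bond to be stretched by a smaller amount.

What is the geometry at the saddle point? The calculation gives N2-N4 at 1.50 Å and C1-C9 at 1.74 Å and C7-N4 at 2.30 Å and C9-N2 at 1.92 Å at the transition state. Among the breaking bonds, C7-N4 at the transition state, 2.30 Å, is longer than C9-N2, 1.92 Å.

How far has each bond come? For what follows, bond orders are Wiberg bond orders in the IAO basis and charges are IAO charges, at B3LYP-D3(BJ)/def2-SVP on the data set's geometries. On the new bond and the carbon-carbon bond: N2-N4 stands at 71% of its change in bond order at the transition state, and C1-C9 stands at 27% of its change in bond order. On the two carbon-nitrogen bonds: C7-N4 stands at 70% of its change in bond order, and C9-N2 stands at 65% of its change in bond order. Comparing the bonds that C9 gives up, at the transition state, C9-N2 is further along than C1-C9. The forecaster's guess that the amide bond would be the less stretched of the two does not hold. Over the whole set, the four forming and breaking bonds have made 58% of their change in bond order on average at the transition state. The calculation also gives a synchronicity of 0.82 at the transition state.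

What of the two bonds that gain in order? The calculation gives a bond order of 2.07 for C9-O3 at the transition state and a bond order of 1.29 for C7-C1.

How high is the barrier? A convention comes before the energies: unless something else is named, an energy here is an electronic energy at B3LYP-D3/TZVP in the gas phase, and a barrier is counted from the reactant as the data set optimised it on its own. The energies are the RGD1 data set's own, at B3LYP-D3/TZVP; the set assigned the saddle point to this reaction with a trained classifier and reports no path followed from it at a DFT level; bond orders and charges are ours, at B3LYP-D3(BJ)/def2-SVP on the data set's geometries. The calculation gives an 82.5 kcal/mol barrier in electronic energy at B3LYP-D3/TZVP in the gas phase (above the reactant as the data set optimised it on its own). For the balance of the two sides it gives a reaction energy of 40.0 kcal/mol in electronic energy at B3LYP-D3/TZVP in the gas phase (between the molecules of the two sides, each as the data set optimised it on its own). For the back reaction it gives a 42.6 kcal/mol reverse barrier in electronic energy at B3LYP-D3/TZVP in the gas phase (above the separate products, each as the data set optimised it on its own).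

What became of the guesses? On the height: the blind forecast of 62.0 kcal/mol for the barrier in electronic energy at B3LYP-D3/TZVP in the gas phase (above the reactant as the data set optimised it on its own) came out 20.5 kcal/mol too low. On the place of the saddle point: the blind forecast that the transition state would be late does not hold: the saddle point is central. On the carbon-carbon bond: the blind forecast of 2.10 Å for C1-C9 at the transition state came out 0.36 Å too long. On the amide bond: the forecast of 1.85 Å for C9-N2 came out 0.07 Å too short, which counts as a hit.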